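Student: For `C[C:7](N)=[C:5](C)C.C[C:8](=O)[NH2:2]>>C[C:8](=O)[C@@:7](C)(N)[C:5](C)(C)[NH2:2]`, how high is the barrier, and what does the transition state look like?

Tutor: On seeing these structures the forecaster thought of a four-center addition, with a carbon-nitrogen sigma bond adding across a carbon-carbon double bond. Let us read the drawing before we follow that thought. Partner A is `C[C:8]([NH2:2])=O`, which bears N2 and C8, and partner B is `C[C:5](C)=[C:7](C)N`, which bears C5 and C7. In partner A, C8 carries a methyl group and a doubly bonded oxygen, and it is joined to N2. In partner B, the double bond joins C7 and C5. C7 carries a methyl group and an amino group, and C5 carries two methyl groups. In the product, C8-C7 and N2-C5 are new bonds, C8-N2 is lost, and C7-C5 drops to a single bond. At the transition state the reacting atoms C8, N2, C5 and C7 form a ring of four atoms.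

The forecaster reasoned that such an addition would be intrinsically difficult, because the orbital phases of the breaking sigma bond and the pi bond would match poorly. It reasoned that the substituents would add to the difficulty. The forecaster expected C5 to be the nucleophilic end of the enamine and C7 to carry partial positive character. It thought the step would send the lone pair of N2 to C5 and the carbonyl carbon C8 to C7, which would be the polarity opposite to what the enamine wants. The forecaster judged the amide nitrogen a poor nucleophile, since its lone pair would be delocalised into the carbonyl group. It expected that delocalisation to be given up as C8-N2 stretched. The forecaster assumed that two fully substituted carbons would have to join among many methyl groups. The forecaster argued that a pi bond and the amide delocalisation would be traded for a new carbon-carbon sigma bond and a relocated carbon-nitrogen bond. It concluded that a roughly balanced and difficult step should have a central transition state. The forecaster guessed a figure for the barrier and a length for each of C8-C7 and C8-N2.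

Now we turn to the calculation. Unless something else is named, an energy here is an electronic energy at ωB97M-V/def2-TZVP on geometries from B3LYP-D3(BJ)/def2-SVP in the gas phase, and a barrier is counted from the separated molecules.

Start with the height of the climb. Keeping the structures of the saddle point and of the minima on both sides as B3LYP-D3(BJ)/def2-SVP gave them, the barrier in electronic energy above the separated molecules in the gas phase is 50.4 kcal/mol at B3LYP-D3(BJ)/def2-SVP, 55.8 kcal/mol at M06-2X/def2-TZVP and 53.8 kcal/mol at ωB97M-V/def2-TZVP. The blind forecast of 62.0 kcal/mol for the barrier in electronic energy above the separated molecules at ωB97M-V/def2-TZVP//B3LYP-D3(BJ)/def2-SVP in the gas phase was 8.2 kcal/mol too high.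

What does it cost to bring each molecule into its shape at the saddle point? Here the electronic distortion energy of partner A at B3LYP-D3(BJ)/def2-SVP in the gas phase, 34.7 kcal/mol, is larger than that of partner B, 24.6 kcal/mol. Against that cost stands an electronic interaction energy of -9.0 kcal/mol between the two distorted partners at the transition state at B3LYP-D3(BJ)/def2-SVP in the gas phase.

Next comes the geometry of the ring. The new carbon-carbon bond shows a C8-C7 distance of 1.56 Å at the product end of the path and a C8-C7 distance of 1.90 Å at the transition state. The forecast of 2.10 Å for C8-C7 was 0.20 Å too long. The bond being broken shows a C8-N2 distance of 1.36 Å at the reactant end of the path and a C8-N2 distance of 1.54 Å at the transition state. The forecast of 1.95 Å for C8-N2 was 0.41 Å too long. The third contact shows an N2-C5 distance of 1.47 Å at the product end of the path and an N2-C5 distance of 2.07 Å at the transition state.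

How far has each bond come, and how much charge has shifted? For these questions, bond orders are Wiberg bond orders in the IAO basis and charges are IAO charges, at B3LYP-D3(BJ)/def2-SVP. Partner A has taken up 0.21 e of charge at the transition state, and partner B has given up 0.21 e of charge at the transition state. The saddle point has a C8-C7 bond order of 0.52 at the transition state, an N2-C5 bond order of 0.36 and a C8-N2 bond order of 0.84. The carbon-carbon double bond of partner B stands at a C7-C5 bond order of 1.16. C8-C7 has covered 56% of the way to its product bond order. N2-C5 has covered 35% of the way to its product bond order. C8-N2 has covered 32% of the way to its product bond order. Along the path the bonds change in one stage. On average the three forming and breaking bonds stand at 41% of their change in bond order at the transition state, with a synchronicity of 0.82 at the transition state. The blind forecast that the transition state would be central holds: this is a central transition state.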